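Question: for the step `C=[C:9](O)[N:4](N)[C:6](=O)[OH:8]>>C=[C:9](O)[OH:8].N[N:4]=[C:6]=O`, what does a reader of the structures alone foresee for the barrier, for the two breaking bonds and for the position of the transition state, and what does the calculation return on each point?

The forecaster thought at once of a four-centre shift. In `C=[C:9](O)[N:4](N)[C:6](=O)[OH:8]` the hydroxyl oxygen O8 sits on the carboxyl carbon C6, and C6 is bonded to N4, which in turn carries C9. The bond C9-O8 forms, while N4-C9 breaks and C6-O8 breaks. The fragments are `C=[C:9](O)[OH:8]` and `N[N:4]=[C:6]=O`. At the transition state the reacting atoms N4, C6, O8 and C9 form a ring of four atoms.

The forecaster reasoned that such a shift should be costly, since the migrating oxygen would approach C9 in poor alignment with the pi system of the enol. It reasoned further that two sigma bonds would be given up with little bonding in return at the midpoint. Against this, the forecaster argued that developing isocyanate character at C6 should push the leaving group out. It thought that the amino nitrogen on N4 would feed lone-pair density into the new cumulated system. The hydroxyl group on C9 was expected to steady the positive character arising there as N4 departs. The forecaster concluded that these helps would bring the cost down but would leave the basic handicap of the small ring.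

On the geometry, the forecaster expected both old bonds to be stretched yet still partly intact. It reasoned that N4-C9 should be stretched further than C6-O8, since it judged the nitrogen fragment to be the better leaving group. With the old bonds partly gone and the new one partly made, the forecaster pictured a saddle point midway between the two ends.

Now the optimised structures, beginning with the carbon-oxygen bond that is given up. The reactant has a C6-O8 distance of 1.35 Å at the reactant end of the path, and the saddle point has a C6-O8 distance of 1.82 Å at the transition state. The forecast of 1.85 Å for C6-O8 is 0.03 Å longer than the calculated value and counts as a hit. The nitrogen-carbon bond starts from an N4-C9 distance of 1.41 Å at the reactant end of the path and reaches an N4-C9 distance of 1.65 Å at the transition state. For this bond, the forecast of 1.95 Å for N4-C9 is 0.30 Å longer than the calculated value. The guess that N4-C9 would be stretched further than C6-O8 does not hold. The new bond shows a C9-O8 distance of 1.57 Å.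

How far have the bonds come? A note on terms: the bond orders are of Wiberg's kind, in the IAO basis and the charges are IAO charges, at B3LYP-D3(BJ)/def2-SVP. By that count C6-O8 has covered 61% of the way to its product bond order at the transition state, and N4-C9 has covered 41% of the way to its product bond order. For the new bond, C9-O8 has covered 61% of the way to its product bond order. Over all of them, the three forming and breaking bonds have made 55% of their change in bond order on average. The blind forecast that the transition state would be central holds: the transition state is central.

What remains is the height of the climb. As convention, the level is ωB97M-V/def2-TZVP//B3LYP-D3(BJ)/def2-SVP in the gas phase and the energies are given in electronic energy, unless something else is named; a barrier is counted from the minimum at the reactant end of the path. The products lie at a reaction energy in electronic energy between the minima at the two ends of the path at ωB97M-V/def2-TZVP//B3LYP-D3(BJ)/def2-SVP in the gas phase that comes to 21.7 kcal/mol. The saddle point stands at a barrier in electronic energy above the minimum at the reactant end of the path at ωB97M-V/def2-TZVP//B3LYP-D3(BJ)/def2-SVP in the gas phase that comes to 77.5 kcal/mol. On the energy, the blind forecast of 45.0 kcal/mol for the barrier in electronic energy above the minimum at the reactant end of the path at ωB97M-V/def2-TZVP//B3LYP-D3(BJ)/def2-SVP in the gas phase lies 32.5 kcal/mol under the calculated value.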